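`N#C[C:2]1=[CH:8][CH:6]=[CH:1]C1.FC(F)(F)[CH:5]=[O:3]>>N#C[C@:2]12C[C@H:1]([CH:6]=[CH:8]1)[C@H:5](C(F)(F)F)[O:3]2`

`N#C[C:2]1=[CH:8][CH:6]=[CH:1]C1.C[CH:5]=[O:3]>>C[C@H:5]1[C@@H:1]2C[C@@:2](C#N)([CH:8]=[CH:6]2)[O:3]1`

The two reactions drawn here belong to one class: read from left to right, each is a hetero-Diels-Alder reaction of a diene with a heterodienophile.

Both the trifluoromethyl member and the methyl member start from one diene: a five-membered carbon ring with double bonds between C2 and C8 and between C1 and C6. A methylene carbon closes the ring between C1 and C2, and C2 carries a cyano group. The partner in each reaction is an aldehyde, with C5 as its carbonyl carbon and O3 as its oxygen. Two bonds form in both reactions: C1-C5 joins a diene end to the aldehyde carbon, and C2-O3 joins the other diene end to the aldehyde oxygen. No bond breaks outright as drawn. C5-O3 drops to a single bond, C1-C6 and C8-C2 each drop to a single bond, and C6-C8 rises to a double bond. The one group that is changed sits directly on C5, an atom that gains a bond: the trifluoromethyl member has a trifluoromethyl group there, and the methyl member has a methyl group. Each product is a bridged bicycle, a six-membered ring of C1, C5, O3, C2, C8 and C6 spanned by the methylene carbon. The cyano group remains on C2, now bonded to O3.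

No structure is optimised anew for the other kind of energy: geometries and harmonic frequencies are those of B3LYP-D3(BJ)/def2-SVP; for either member a barrier is the height above the separated molecules; gaps of 1.0 kcal/mol or less are left uncalled; the barriers are given at B3LYP-D3(BJ)/def2-SVP, in the gas phase, all of them; 298.15 K and 1 atm, ideal gas, are the conditions of the free energies; at the saddle point the two molecules move as one: of two molecules' translation and rotation only one molecule's is left, and the free energy counts that loss where the electronic energy does not.

In electronic energy the calculation gives 11.6 kcal/mol for the trifluoromethyl member and 22.3 kcal/mol for the methyl member; between the two lies a gap of 10.7 kcal/mol, the trifluoromethyl member being the lower.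

The trifluoromethyl member comes to a barrier of 27.5 kcal/mol in free energy, the methyl member to one of 37.9 kcal/mol: the two lie 10.4 kcal/mol apart, and the trifluoromethyl member has the lower barrier.

The trifluoromethyl member's barrier moves by +15.9 kcal/mol from electronic energy to free energy, the methyl member's by +15.6 kcal/mol; the gap, the methyl member's barrier less the trifluoromethyl member's, goes from +10.7 kcal/mol to +10.4 kcal/mol: a move of 0.3 kcal/mol.

Among 509 counted pairs that 516 reactions of the class form, 15.2 kcal/mol is the median size of a barrier's move and 0.4 kcal/mol that of a gap's; eight of ten gaps move by 0.7 kcal/mol or less; among the 357 pairs with a called gap in electronic energy the order is the same in free energy for 325, the other way round for none and too close to call for 32; this pair is among those counted.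

With a further pair of the class in view, the gap in free energy is usually found within 0.7 kcal/mol of the gap in electronic energy; the barriers themselves move at least twice as far: 15.2 kcal/mol in the median against 0.4 kcal/mol; how true the harmonic treatment is lies outside these numbers.

Here the gap moves by 0.3 kcal/mol, which is within the allowance of 0.7 kcal/mol; the trifluoromethyl member has the lower barrier in electronic energy and in free energy alike: the order holds.

How often such an estimate holds was counted on some computed cases of the class; for further cases it may hold less often.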